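`COC[C@H:3]1[CH:5]=[N:6][CH2:7]1`

How long is the C3-C7 bond at the moment this ring comes apart?

The step as drawn is `COC[C@H:3]1[CH:5]=[N:6][CH2:7]1>>COC/[CH:3]=[CH:5]\[N:6]=[CH2:7]`.

As drawn, from left to right, this step is a four-electron ring opening of a 1-azetine.

The reactant is a four-membered ring of three carbons and one nitrogen, with one double bond inside the ring. That double bond joins C5 and N6. C7 is the ring methylene, bonded to N6 and to C3. A methoxymethyl group stands on C3, which is drawn as a stereocentre, and in the product that stereocentre is gone. The ether oxygen is one carbon away from C3, and none of its bonds change. On the right-hand side there is no ring any more, only an open chain with two double bonds.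

Reading across the arrow, C3-C7 breaks, C3-C5 rises to a double bond, N6-C7 rises to a double bond, and C5-N6 drops to a single bond. One bond breaks and none forms as drawn, while the double bond moves and a second one appears. How far has each of these four changes come at the saddle point? Do the two carbons that part company carry a different charge there? How high is the climb, and where does the chain end up relative to the ring?

Start with the bond that breaks. Along the path the calculation has C3-C7 measuring 1.56 Å at the reactant end of the path, then C3-C7 measuring 2.13 Å at the transition state.

By bond order is meant the Wiberg bond order in the IAO basis, by charge the IAO charge, at B3LYP-D3(BJ)/def2-SVP.

C3-C7 has covered 44% of the way to its product bond order at the transition state, with a C3-C7 bond order of 0.58. The three bonds that change order stand at a C3-C5 bond order of 1.31, an N6-C7 bond order of 1.36 and a C5-N6 bond order of 1.60.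

This is a central transition state, and the path runs in one stage.

Now the two carbons. The first of them has a charge of -0.16 e on C3 at the reactant end of the path, then a charge of -0.20 e on C3 at the transition state. Its partner has a charge of -0.13 e on C7 at the reactant end of the path, then a charge of -0.11 e on C7 at the transition state.

That leaves the height of the climb.

The level is ωB97M-V/def2-TZVP//B3LYP-D3(BJ)/def2-SVP in the gas phase and the energies are given in electronic energy, unless something else is named; a barrier is counted from the reactant at its lowest located minimum.

The ring has to clear a barrier of 38.4 kcal/mol in electronic energy above the reactant at its lowest located minimum at ωB97M-V/def2-TZVP//B3LYP-D3(BJ)/def2-SVP in the gas phase.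

Does surrounding the molecule with a continuum move the barrier?

Going from the gas phase to a conductor-like polarizable continuum model of acetonitrile at B3LYP-D3(BJ)/def2-SVP, in electronic energy, moves the barrier, counted from the reactant at its lowest located minimum, by 0.4 kcal/mol, which counts as about the same.

Going from the gas phase to the SMD (solvation model based on density) continuum model of acetonitrile at B3LYP-D3(BJ)/def2-SVP, in electronic energy, raises the barrier, counted from the reactant at its lowest located minimum, by 1.4 kcal/mol.

And where does the step end? The passage from ring to open chain closes with a reaction energy in electronic energy between the separate, relaxed molecules of the two sides at ωB97M-V/def2-TZVP//B3LYP-D3(BJ)/def2-SVP in the gas phase that comes to -3.8 kcal/mol.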